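`[CH2:6]=[CH:3][CH:1]=[CH2:7].CC/[CH:8]=[CH:4]/C=O>>CC[C@H:8]1[CH2:6][CH:3]=[CH:1][CH2:7][C@@H:4]1C=O`

`[CH2:6]=[CH:3][CH:1]=[CH2:7].CO/[CH:8]=[CH:4]/C=O>>CO[C@@H:8]1[CH2:6][CH:3]=[CH:1][CH2:7][C@H:4]1C=O`

As drawn, from left to right, either reaction is a Diels-Alder reaction.

In the ethyl member and the methoxy member alike, the diene is butadiene, a chain of four carbons, C6, C3, C1 and C7, with double bonds at C6-C3 and C1-C7. The other molecule in each reaction is an unsaturated aldehyde: its double bond joins C8 and C4, and C4 carries the formyl group. The same bond changes take place in both reactions. Two new carbon-carbon bonds form, C6-C8 and C7-C4. C6-C3, C1-C7 and C8-C4 each drop to a single bond, and C3-C1 rises to a double bond. No bond breaks. The one group that differs stands on C8, an atom that receives a new bond: an ethyl group, joined through carbon, in the ethyl member, and a methoxy group, joined through oxygen, in the methoxy member. Across the double bond of the aldehyde, this group lies trans to the formyl group. Each product is a cyclohexene, a ring of six carbons, C8, C6, C3, C1, C7 and C4, with its double bond at C3-C1. The varied group stays on C8 and the formyl group on C4, and both of these ring atoms are stereocentres.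

Every barrier below is computed at B3LYP-D3(BJ)/def2-SVP in the gas phase; both kinds of energy are computed on one set of geometries, optimised at B3LYP-D3(BJ)/def2-SVP, with the harmonic frequencies from there; two barriers that lie 1.0 kcal/mol or less apart count as too close to call; the two barriers have the same kind of zero: the separated molecules; the free energies are for 298.15 K, each molecule taken as an ideal gas at 1 atm; from two separated molecules a barrier in free energy also counts the free motion that is lost when the two move as one at the saddle point, which the electronic energy leaves out.

In electronic energy, the ethyl member has a barrier of 12.5 kcal/mol and the methoxy member one of 18.3 kcal/mol, a gap of 5.8 kcal/mol with the ethyl member as the lower.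

In free energy one finds a barrier of 27.4 kcal/mol for the ethyl member and of 32.6 kcal/mol for the methoxy member: the two lie 5.2 kcal/mol apart, and the ethyl member has the lower barrier.

From electronic energy to free energy the ethyl member's barrier moves by +14.9 kcal/mol and the methoxy member's by +14.3 kcal/mol; the methoxy member's barrier less the ethyl member's makes a gap of +5.8 kcal/mol before the change and of +5.2 kcal/mol after, a move of 0.6 kcal/mol.

Among 3,505 counted pairs that 3,749 reactions of the class form, by size, the median move is 15.0 kcal/mol for a barrier and 0.3 kcal/mol for a gap, and eight gaps of ten move by 0.7 kcal/mol or less; the order that is called in electronic energy, in 2,051 pairs, stands in free energy in 1,832, is turned round in 1 and is too close to call in 218; the count takes in this pair too.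

As for a further pair of this class, carry the gap over from electronic energy to free energy unchanged and allow 0.7 kcal/mol, which covers eight cases of ten; a single barrier is another matter: its median move, 15.0 kcal/mol, is at least twice the gap's, 0.3 kcal/mol; the 0.7 kcal/mol comes from the spread of the gaps' moves and says nothing of the error of the harmonic treatment.

For this pair the gap's move is 0.6 kcal/mol: within the 0.7 kcal/mol that covers eight cases of ten; and the order stands: the lower barrier is the ethyl member's in electronic energy and in free energy.

How often such an estimate holds was counted on some computed cases of the class; for further cases it may hold less often.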